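The bonds that have to be made and broken can be read from the labelled structures of the reaction `CC(C)CC[S:8]C.C[C:9](=[O:1])[O:6][OH:5]>>CC(C)CC[S@@:8](C)=[O:5].C[C:9]([OH:1])=[O:6]`. The step drawn here, read from left to right, is an oxidation of a sulfide or thiophene at sulfur by a peracid. S8-O5 and H5-O1 are the two bonds that form, and O5-H5 and O5-O6 are the two that break, all in the same step. The sulfide `C[S:8]CCC(C)C` is an open-chain molecule in which S8 carries two carbon groups. One is a methyl group; the other is a chain of two methylene groups ending in a carbon that bears two methyl groups. As drawn, S8 is divalent and has no bond to oxygen. The peracid `C[C:9](=[O:1])[O:6][OH:5]` has a methyl group on C9, and C9 is also doubly bonded to O1 and singly bonded to O6. O6 is joined to O5, which makes O5-O6 the peroxide link of the molecule, and O5 carries H5. All four species as drawn are neutral, with no formal charge on any atom. O5 is the atom that changes both of its partners: O5-O6 breaks, O5-H5 breaks, and S8-O5 forms. H5 ends up on the former carbonyl oxygen, where H5-O1 forms. At C9, O6-C9 rises to a double bond and C9-O1 drops to a single bond, while the methyl group on C9 stays in place. The carbon chain at S8 is likewise the same on both sides of the arrow. The sulfoxide `CC(C)CC[S@@:8](C)=[O:5]` is new in having O5 on S8 beside the two carbon groups, drawn with a defined configuration at sulfur. The second product is acetic acid `C[C:9](=[O:6])[OH:1]`, with the former H5 on O1.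
In this class two molecules meet at the saddle point; level, geometries and harmonic frequencies: B3LYP-D3(BJ)/def2-SVP; ideal gases, 298.15 K, 1 atm each; barriers count from the separated molecules. Added here are the changes in zero-point energy and thermal enthalpy and the entropy term, which is minus the temperature times the change in entropy. A correction of +10.2 kcal/mol leads from 4.2 kcal/mol in electronic energy to 14.4 kcal/mol in free energy. Two molecules become one unit at the saddle point, so free motion turns into vibration: the entropy term alone comes to +10.2 kcal/mol. In the 69 reactions counted for this class the median correction is +10.5 kcal/mol, four in five from +9.8 kcal/mol to +11.9 kcal/mol; here it lies inside that range. A margin of 1.4 kcal/mol around the electronic barrier plus 10.5 kcal/mol took in at least four in five of these reactions: keep it for a further reaction. Here: 4.2 kcal/mol plus 10.5 kcal/mol makes 14.7 kcal/mol, against 14.4 kcal/mol computed: 0.3 kcal/mol apart, inside the margin.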